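`C[C:7](c1ccccc1)=[N+:9]=[N-:4].[CH:1]#[CH:6]>>C[C@:7]1(c2ccccc2)[N:9]=[N:4][CH:6]=[CH:1]1`

`CC(=O)[C:7](C)=[N+:9]=[N-:4].[CH:1]#[CH:6]>>CC(=O)[C@@:7]1(C)[N:9]=[N:4][CH:6]=[CH:1]1`

As drawn, from left to right, either reaction is a 1,3-dipolar cycloaddition of a diazo compound to an alkyne.

In both the phenyl member and the acetyl member, the alkyne is the same molecule, acetylene, with a triple bond between C1 and C6 and one hydrogen on each carbon. The diazo unit is the same as well: C7 is double-bonded to N9, which carries the formal positive charge, and N9 is double-bonded to the end nitrogen N4, which carries the formal negative charge. C7 also bears a methyl group in both molecules. The bond changes are shared too. C7-C1 forms and N4-C6 forms, joining the two molecules at both ends. No bond breaks outright. C7-N9 drops to a single bond, and C1-C6 drops to a double bond. The one group that is changed is the second substituent on C7: a phenyl ring in the phenyl member, and an acetyl group, attached through its carbonyl carbon, in the acetyl member. It sits directly on C7, an atom that gains a bond. Each product is a neutral five-membered ring of C7, N9, N4, C6 and C1, with double bonds between N9 and N4 and between C6 and C1. C7 is the saturated ring carbon, holding the methyl group, the changed group, N9 and C1.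

Either member's barrier starts from the separated molecules; both media use one set of geometries, optimised in the gas phase; every barrier below is an electronic energy at B3LYP-D3(BJ)/def2-SVP; at 1.0 kcal/mol or less a gap counts as too close to call.

The barriers in the gas phase are 11.6 kcal/mol for the phenyl member and 12.8 kcal/mol for the acetyl member; the phenyl member's is the lower by 1.2 kcal/mol.

In a conductor-like polarizable continuum model of acetonitrile, the phenyl member has a barrier of 13.1 kcal/mol and the acetyl member one of 15.5 kcal/mol; between the two lies a gap of 2.4 kcal/mol, the phenyl member being the lower.

The change from the gas phase to the conductor-like model of acetonitrile moves the phenyl member's barrier by +1.5 kcal/mol and the acetyl member's by +2.7 kcal/mol: the gap (the acetyl member's barrier less the phenyl member's) goes from +1.2 kcal/mol to +2.4 kcal/mol and so moves by 1.2 kcal/mol.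

Across 326 counted pairs of 312 reactions in this class, by size, the median move is 1.5 kcal/mol for a barrier and 0.6 kcal/mol for a gap, and eight gaps of ten move by 1.4 kcal/mol or less; where the gap is called in the gas phase, in 225 pairs, the order holds in the conductor-like model of acetonitrile in 203, turns in 1 and is too close to call in 21; this pair is one of those counted.

Should a further pair of this class come up, what the gap is in the gas phase serves as the estimate in the conductor-like model of acetonitrile, and eight of ten stay within 1.4 kcal/mol of that; the barriers themselves move at least twice as far: 1.5 kcal/mol in the median against 0.6 kcal/mol; these numbers are on the change of medium alone, not on how true the continuum model is.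

With 1.2 kcal/mol, the move of this pair's gap lies within the allowance of 1.4 kcal/mol; the phenyl member has the lower barrier in the gas phase and in the conductor-like model of acetonitrile alike: the order holds.

How often such an estimate holds was counted on some computed cases of the class; for further cases it may hold less often.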